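`FC(F)[CH2:9][OH:6].C/[CH:1]=[N:5]/C>>FC(F)[CH:9]=[O:6].C[CH2:1][NH:5]C`

`N#Cc1cccc([CH2:9][OH:6])c1.C/[CH:1]=[N:5]/C>>N#Cc1cccc([CH:9]=[O:6])c1.C[CH2:1][NH:5]C`

The pair shown is made of two reactions of a single class: from left to right as drawn, an uncatalysed transfer of two hydrogens from an alcohol to an imine each time.

The single change between the two structures is the group on C9: a difluoromethyl group in the difluoromethyl member, a 3-cyanophenyl group in the 3-cyanophenyl member. Now the two sides. The difluoromethyl member has the alcohol `OCC(F)F` and the imine `C/C=N/C` on its left-hand side, and the aldehyde `O=CC(F)F` and the amine `CCNC` on its right-hand side. The 3-cyanophenyl member starts from the alcohol `N#Cc1cccc(CO)c1` and ends in the aldehyde `N#Cc1cccc(C=O)c1`; its imine and its amine are those of the difluoromethyl member.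

Bonds, for both members at once: the right-hand side has H9-C1 and H6-N5, which the left-hand side lacks, and H9-C9 and O6-H6 are gone. C9-O6 rises to a double bond, and C1-N5 drops to a single bond.

Where the group sits: directly on C9, an atom whose bonds change, on both sides of each reaction. C1 and N5 lie in the other molecule. In the difluoromethyl member, C9 is bonded to the carbon that carries the two fluorines. In the 3-cyanophenyl member, C9 is bonded to a ring carbon, and one ring carbon separates that atom from the one carrying the cyano group.

Right-hand side less left-hand side, taken between the separate, relaxed molecules of the two sides: that is either member's reaction energy; the level B3LYP-D3(BJ)/def2-SVP and the gas phase are common to the four reaction energies; a difference of 1.0 kcal/mol or less is too close to call; above that, the lower reaction energy is the more negative or less positive one; the four numbers rest on the structures optimised at B3LYP-D3(BJ)/def2-SVP, on which the harmonic frequencies are computed at the same level; in the zero-point-corrected energy each molecule's electronic energy is raised by the zero-point energy of its harmonic vibrations.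

In electronic energy the reaction energy of the difluoromethyl member is 4.0 kcal/mol and that of the 3-cyanophenyl member -7.3 kcal/mol: a difference of 11.3 kcal/mol, and the 3-cyanophenyl member lies lower.

For the reaction energy in the zero-point-corrected energy the calculation returns 4.1 kcal/mol for the difluoromethyl member and -6.6 kcal/mol for the 3-cyanophenyl member, so that the 3-cyanophenyl member lies 10.7 kcal/mol lower.

Subtracting the difluoromethyl member's reaction energy from the 3-cyanophenyl member's gives the energy of a formal exchange: the 3-cyanophenyl member's reaction forwards, the difluoromethyl member's backwards.

On going from electronic energy to the zero-point-corrected energy the reaction energy of the difluoromethyl member shifts by +0.1 kcal/mol, the one of the 3-cyanophenyl member by +0.7 kcal/mol; the difference between the two changes by 0.6 kcal/mol, from -11.3 kcal/mol to -10.7 kcal/mol.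

The count for this class covers 133 pairs built from 123 reactions: signs aside, the median is 0.3 kcal/mol for a reaction energy's shift and 0.2 kcal/mol for a difference's change, and 0.3 kcal/mol bounds the change in eight pairs out of ten; for the 91 pairs that can be ranked in electronic energy, the ranking in the zero-point-corrected energy is the same in 90, reversed in none and too close to call in 1; this pair is part of that count.

For one more pair from the class, take the difference in the zero-point-corrected energy to be its value in electronic energy: within 0.3 kcal/mol of that value eight times out of ten; of the 91 ranked pairs the ranking survives in 90; single reaction energies are shifted more, but less than twice as much: 0.3 kcal/mol against 0.2 kcal/mol in the median; what is measured is the change of the kind of energy, not the error of the harmonic treatment.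

Held against that rule, this pair's difference changes by 0.6 kcal/mol, outside the rule's 0.3 kcal/mol; and the 3-cyanophenyl member keeps the lower reaction energy from electronic energy to the zero-point-corrected energy.

How often such an estimate holds was counted on some computed cases of the class; for further cases it may hold less often.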